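The bonds to be made and broken in `COC[C@H:5]([C:8]#[C:2]C)[O:7][S:6]C>>COC[CH:5]=[C:8]=[C:2](C)[S@:6](C)=[O:7]` are C2-S6, which forms, and C5-O7, which breaks. The step drawn here, read from left to right, is a [2,3]-sigmatropic rearrangement of a propargylic sulfenate to an allenyl sulfoxide. In the reactant, C5 is a stereocentre that bears one hydrogen, a methoxymethyl group, the oxygen O7 and the alkyne carbon C8. C8 is joined by a triple bond to C2, and C2 bears a methyl group. O7 is joined by a single bond to S6, and S6 bears a methyl group of its own. At the saddle point, the reacting atoms C2, C8, C5, O7 and S6 form a ring of five atoms. In the product, C2-C8 and C8-C5 are the two double bonds of an allene with C8 at its centre. C2 now bears S6 and its methyl group, and C5 bears one hydrogen and the methoxymethyl group. O7 is joined to S6 by a double bond, and S6 is a stereocentre that bears O7, C2 and its methyl group. Both barriers are electronic energies in the gas phase, counted from the reactant at its lowest located minimum, on geometries from B3LYP-D3(BJ)/def2-SVP. This step's barrier reads 19.8 kcal/mol at B3LYP-D3(BJ)/def2-SVP and 15.2 kcal/mol at B3LYP-D3(BJ)/def2-TZVP, a move by -4.6 kcal/mol. Computed alike, 138 steps of its class show a median move of -5.2 kcal/mol; the middle eight tenths reach from -6.1 kcal/mol to -4.3 kcal/mol: this step lies inside that span. The barrier at B3LYP-D3(BJ)/def2-TZVP of a next step computed alike is estimated by its barrier at B3LYP-D3(BJ)/def2-SVP with the class's median added, give or take 0.9 kcal/mol: in the class itself that held for eight of ten or more of the steps. For this step the sum of 19.8 kcal/mol and the median is 14.6 kcal/mol; the barrier at B3LYP-D3(BJ)/def2-TZVP is 15.2 kcal/mol, 0.6 kcal/mol away, within the allowance; without the median the distance is 4.6 kcal/mol. This step does not belong to the 138 steps counted.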